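The question is which bonds change in `c1cc(Cc2[nH]c3ncnc(c3c2)Nc2cc(ccc2)[C:5]#[CH:8])c(cc1Cl)Cl.c1c(C[N:6]=[N+:3]=[N-:7])ccc(F)c1>>c1cc(Cl)cc(Cl)c1Cc1cc2c(Nc3cccc(c3)-[c:5]3[cH:8][n:6]([n:3][n:7]3)Cc3ccc(cc3)F)ncnc2[nH]1`, what the transition state looks like and how high the barrier is.

C5 carries the aryl ring of the substrate, C8 carries a hydrogen, and a triple bond joins these two carbons. In the fluorobenzyl azide, N6 carries the benzylic methylene group, N3 is the central nitrogen and N7 the terminal one. The two bonds that form are C8-N6 and C5-N7. The reaction is a cycloaddition of an azide to a terminal alkyne that gives the 1,4-triazole.

The forecaster was shown the structures, the bonds that change, the method and the questions, but no number. The forecaster reasoned that the alkyne carried no strong electron-withdrawing group and that its aryl substituent offered little stabilisation. The forecaster judged the benzyl group to be close to a simple alkyl group. The remote fluorine should have almost no effect. The barrier should be that of an unactivated azide and alkyne pair, with the cost coming mainly from distorting both partners. The forecaster thought that counting from the two partners in contact would add a little, because their attraction would be partly lost at the saddle point.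

The forecaster assumed that the terminal nitrogen N7 would bond further than the substituted N6. The forecaster argued that the aryl group could stabilise developing charge at C5. The forecaster concluded that C5-N7 would be the shorter forming bond and C8-N6 the longer. OrbMol v2 (a neural network potential) yielded the structures and energies. The potential stands in for ωB97M-V with def2-TZVPD. A small network trained on like steps at the potential's target DFT level corrected geometries and energies alike.

Now the transition state itself. The optimised structure has C8-N6 measuring 2.07 Å and C5-N7 at 2.20 Å at the saddle point. The guess of 2.20 Å for C8-N6 was 0.13 Å too long. The guess of 2.10 Å for C5-N7 ended up 0.10 Å too short.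

How much bonding does this geometry carry? Wiberg bond orders and charges are those of GFN2-xTB. The two forming bonds appear as C8-N6 with a bond order of 0.30 in the transition state and C5-N7 with a bond order of 0.25. The same structure has C8-C5 with a bond order of 2.52, N6-N3 with a bond order of 1.43 and N3-N7 with a bond order of 2.12.

What is the barrier? For the energies, barriers count from the complex of the two partners, as gas-phase electronic energy. In the calculation the climb comes out as a barrier of 26.0 kcal/mol. The blind forecast of 23.0 kcal/mol for the barrier proved 3.0 kcal/mol too low. On the product side, the calculation returns a -65.5 kcal/mol reaction energy, from start to end of the path. The start is one located arrangement of the partners, in one conformer, which need not be the lowest.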